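Two starting structures, the azide `C=CC[N:5]=[N+:9]=[N-:2]` and the alkene `CO/[CH:3]=[CH:1]/C`, can join in two ways. In the azide, N5 carries the allyl group, N9 stands in the middle of the chain and N2 is the terminal nitrogen. In the alkene, C3 carries the methoxy group and C1 the methyl group. Two bonds form on each path, each from an end of the azide chain to a carbon of the double bond, and a five-membered ring closes. N9 gains no new partner. The fork lies in which nitrogen meets which carbon.

One path joins N5 to C3 and N2 to C1, and its methoxy-bearing carbon ends up at the substituted nitrogen: `C=CC[N:5]=[N+:9]=[N-:2].CO/[CH:3]=[CH:1]/C>>C=CC[N:5]1[N:9]=[N:2][C@@H:1](C)[C@@H:3]1OC`. The other joins N5 to C1 and N2 to C3, and its methoxy-bearing carbon ends up at the terminal nitrogen: `C=CC[N:5]=[N+:9]=[N-:2].CO/[CH:3]=[CH:1]/C>>C=CC[N:5]1[N:9]=[N:2][C@H:3](OC)[C@H:1]1C`. On both, N5-N9 drops to a single bond, and the bond between C1 and C3 does too. At each transition state the reacting atoms form a ring of five atoms.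

Throughout, by bond order is meant the Wiberg bond order in the IAO basis, at B3LYP-D3(BJ)/def2-SVP. Three questions are open. How much of each new bond exists at the two transition states? How high is each barrier? What separates the two transition states?

Take the path to the substituted nitrogen. At its saddle point, N5-C3 has covered 28% of the way to its product bond order at the transition state of the methoxy-bearing carbon at substituted nitrogen path, and N2-C1 has covered 41% of the way to its product bond order.

Now the path to the terminal nitrogen, with its own pair of new bonds. There, N5-C1 has covered 34% of the way to its product bond order at the transition state of the methoxy-bearing carbon at terminal nitrogen path, and N2-C3 has covered 34% of the way to its product bond order. Setting this pair side by side, at the transition state of the methoxy-bearing carbon at terminal nitrogen path, N2-C3 and N5-C1 are about equally far along.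

How high are the two barriers? For all energies here, the level is ωB97M-V/def2-TZVP//B3LYP-D3(BJ)/def2-SVP in the gas phase, the energies are given in electronic energy and a barrier is counted from the separated molecules, unless something else is named. The calculation compares the two paths directly: going from the methoxy-bearing carbon at terminal nitrogen path to the methoxy-bearing carbon at substituted nitrogen path lowers the barrier in electronic energy above the separated molecules at ωB97M-V/def2-TZVP//B3LYP-D3(BJ)/def2-SVP in the gas phase by 1.2 kcal/mol, from 22.2 kcal/mol to 21.0 kcal/mol. The methoxy-bearing carbon at substituted nitrogen path is favoured over the methoxy-bearing carbon at terminal nitrogen path, of the paths computed.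

What separates the two transition states? Begin with their place on the way from the separated molecules to the ring. The transition state is early in both paths. How much bonding has accumulated at each saddle point? The mean share of their change in bond order that the two forming bonds have made at the transition state of the methoxy-bearing carbon at terminal nitrogen path, 34%, and that at the transition state of the methoxy-bearing carbon at substituted nitrogen path, 34%, are about the same.

How evenly do the two new bonds share that change within each path? The synchronicity at the transition state of the methoxy-bearing carbon at substituted nitrogen path, 0.81, is smaller than that at the transition state of the methoxy-bearing carbon at terminal nitrogen path, 0.99.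

What do the two ring products come to, measured against the starting structures? The reaction energy in electronic energy between the separate, relaxed molecules of the two sides at ωB97M-V/def2-TZVP//B3LYP-D3(BJ)/def2-SVP in the gas phase on the methoxy-bearing carbon at substituted nitrogen path, -33.7 kcal/mol, is lower than that on the methoxy-bearing carbon at terminal nitrogen path, -31.7 kcal/mol.

And the barriers from the calculation that supplied the geometries? The barrier in electronic energy above the separated molecules at B3LYP-D3(BJ)/def2-SVP in the gas phase on the methoxy-bearing carbon at terminal nitrogen path, 14.8 kcal/mol, and that on the methoxy-bearing carbon at substituted nitrogen path, 14.0 kcal/mol, are about the same.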